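`O=c1o[c:5](C(F)(F)F)[cH:1][cH:6][cH:8]1.CC(=O)[C:9]#[CH:2]`

A trifluoromethyl group and the ring oxygen sit on C5, a hydrogen and the lactone carbonyl carbon sit on C8, an acetyl group sits on C9, and a hydrogen sits on C2, in the step drawn as `O=c1o[c:5](C(F)(F)F)[cH:1][cH:6][cH:8]1.CC(=O)[C:9]#[CH:2]>>CC(=O)[C:9]1=[CH:2][C@H:8]2C(=O)O[C@:5]1(C(F)(F)F)[CH:1]=[CH:6]2`. As drawn, from left to right, this step is a Diels-Alder reaction of a 2-pyrone with an alkyne. The pyrone is a six-membered ring of five carbons and one oxygen, with an exocyclic carbonyl group on the carbon between the ring oxygen and C8. Drawn with alternating bonds, its ring has C1-C5 and C8-C6 as double bonds, with the single bond C6-C1 between them; C1 and C6 each bear one hydrogen. The alkyne has four carbons, with C9 and C2 joined by a triple bond and C2 as the terminal carbon. Two bonds form, C8-C2 and C5-C9, each between a ring carbon of the pyrone and a carbon of the alkyne. No bond between two atoms is lost. C1-C5 drops to a single bond, C8-C6 drops to a single bond, and C6-C1 rises to a double bond. C2-C9, triple in the alkyne, is a double bond in the product. The product `CC(=O)[C:9]1=[CH:2][C@@H:8]2[CH:6]=[CH:1][C@@:5]1(C(F)(F)F)OC2=O` is a bicyclic lactone with C5 and C8 as bridgeheads, joined by three bridges of two atoms each: C9 and C2, C1 and C6, and the ring oxygen with the carbonyl carbon. C5 and C8 are stereocentres in the product, each drawn with a defined configuration.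

By reaction energy is meant the difference between the separate, relaxed molecules of the two sides; the energies are electronic, in the gas phase; the geometries come from B3LYP-D3(BJ)/def2-SVP and stay the same at both levels. This step's reaction energy is -37.2 kcal/mol at M06-2X/def2-TZVP and -41.1 kcal/mol at ωB97M-V/def2-TZVP: a shift of -3.9 kcal/mol. In this class, with 389 steps counted, the median shift is -4.9 kcal/mol, with eight of ten between -5.9 kcal/mol and -4.3 kcal/mol; this step, one of those counted, lies over that span. As to a further step of the class, the reaction energy at ωB97M-V/def2-TZVP is estimated as the one at M06-2X/def2-TZVP less 4.9 kcal/mol, with a margin of 1.0 kcal/mol, as far as that span reaches from the median; the margin is on the shift between the two levels alone, not on how accurate either level is. On this step: -37.2 kcal/mol less 4.9 kcal/mol gives -42.1 kcal/mol, against -41.1 kcal/mol at ωB97M-V/def2-TZVP, 1.0 kcal/mol away, inside the margin; since the margin is the span's longer side, a step beyond the end nearer the median can still lie inside it.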